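`c1ccc([C:8]#[N+:4][N-:3][C:1](c2cccnc2)=[CH2:7])cc1`

The bonds to be made and broken, in whole or in part, are C8-C7, C8-N4, N3-C1 and C1-C7 of `c1ccc([C:8]#[N+:4][N-:3][C:1](c2cccnc2)=[CH2:7])cc1>>c1ccc([C:8]2=[N:4][N:3]=[C:1](c3cccnc3)[CH2:7]2)cc1`. The step drawn here, read from left to right, is a 1,5-electrocyclisation of an N-vinyl nitrile imine.

The reactant is a single open chain running from C8 through N4, N3 and C1 to C7, neutral overall. C8 carries a phenyl ring and is drawn with a triple bond to N4, which bears a formal plus charge. N4 is singly bonded to N3, which bears a formal minus charge. N3 is singly bonded to C1. C1 carries a pyridine ring, attached through a ring carbon that stands meta to the ring nitrogen, and C1 has a double bond to C7. C7 is a bare methylene end, with two hydrogens and no other group on it. The two ends of the chain, C8 and C7, are the atoms that have to meet.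

The new C8-C7 bond closes a five-membered ring of three carbons and two neighbouring nitrogens. N3-C1 rises to a double bond, C1-C7 drops to a single bond, and C8-N4, a triple bond in the reactant, is drawn as a double bond in the product. Both formal charges are gone. C7 keeps its two hydrogens and is now the ring methylene between C8 and C1, with four single bonds. The phenyl ring stays on C8 and the pyridine ring stays on C1. The single bond between the two nitrogens stays as drawn, and no hydrogen moves. Every atom of the reactant is found in the product: the step loses nothing and takes up nothing.

Geometries from B3LYP-D3(BJ)/def2-SVP; on them electronic energies in the gas phase, barriers from the reactant at its lowest located minimum. Between M06-2X/def2-TZVP and ωB97M-V/def2-TZVP this step's barrier moves by -4.9 kcal/mol: from 17.7 kcal/mol to 12.8 kcal/mol. In its class, 52 steps computed alike, the same change comes to -4.8 kcal/mol in the median and to between -5.1 kcal/mol and -3.7 kcal/mol in eight of ten: this step lies inside that span. For a next step of this class computed alike: add the class's median to the barrier at M06-2X/def2-TZVP and allow for 1.1 kcal/mol: in eight of ten or more of these steps the sum lay that near the barrier at ωB97M-V/def2-TZVP. This step's own sum, 12.9 kcal/mol, misses its barrier at ωB97M-V/def2-TZVP by 0.1 kcal/mol: within the allowance; with nothing added the two barriers lie 4.9 kcal/mol apart; this step is itself among the 52 steps counted.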